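At the reactant end of the path stand two partners, and the step as drawn runs `CCC/[CH:9]=[S+:5]/[O-:3].FC(F)(F)[C:4]#[CH:8]>>CCC[C@@H:9]1[S:5][O:3][CH:8]=[C:4]1C(F)(F)F`. As drawn, from left to right, this step is a 1,3-dipolar cycloaddition of a sulfine (a thiocarbonyl oxide) to an alkyne.

In the sulfine, C9 carries a propyl chain and one hydrogen and is double-bonded to S5. S5 bears the formal positive charge and is joined to O3, which bears the formal negative charge. In the alkyne, a triple bond joins C4 and C8; C4 carries the trifluoromethyl group and C8 carries a hydrogen. The product as drawn has a ring of five atoms and no formal charges. Three of these atoms, C9, S5 and O3, come from the sulfine, and two, C4 and C8, come from the alkyne. Sulfur stands in the ring between C9 and O3. C4 is joined to C9 and C8 to O3, so the carbon with the trifluoromethyl group stands next to the carbon with the propyl chain, and the carbon with the hydrogen stands next to oxygen. Two bonds form, C9-C4 and O3-C8. C9-S5 drops to a single bond, and C4-C8 drops to a double bond.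

Two things are to be followed along the path: the energy and the two new bonds. Unless something else is named, an energy here is an electronic energy at B3LYP-D3(BJ)/def2-SVP in the gas phase, and a barrier is counted from the complex of the two partners. Further, by bond order is meant the Wiberg bond order in the IAO basis. How high does the path climb, and where on it does the transition state lie? Do the two new bonds change together, or one after the other?

The atoms to watch are the two pairs that end up bonded, C9 with C4 and O3 with C8. 24% into the stretch of the path in which the bonds change, the electronic energy at B3LYP-D3(BJ)/def2-SVP in the gas phase stands at 12.2 kcal/mol above the complex of the two partners; C9-C4 is 2.49 Å long (bond order 0.15), O3-C8 is 2.20 Å long (0.19).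

The next place to look at is the saddle point. The transition state lies at 39% of the stretch of the path in which the bonds change, and judged by how far the bond changes have come, the transition state is early. The climb to this saddle point comes out as a barrier of 14.4 kcal/mol in electronic energy above the complex of the two partners at B3LYP-D3(BJ)/def2-SVP in the gas phase. Beside it stands a barrier of 21.8 kcal/mol in electronic energy above the complex of the two partners at ωB97M-V/def2-TZVP//B3LYP-D3(BJ)/def2-SVP in the gas phase.

What of the two new bonds at this saddle point? At the transition state, O3-C8 and C9-C4 are about equally far along. Each bond can also be placed on the scale of the path: C9-C4 is half changed at 53% of the stretch of the path in which the bonds change, and O3-C8 is half changed at 52% of that stretch. Seen whole, the path has a single stage.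

Beyond the saddle point, the same two pairs of atoms and the energy are worth reading once more. 98% into the stretch of the path in which the bonds change, the electronic energy at B3LYP-D3(BJ)/def2-SVP in the gas phase stands at 41.9 kcal/mol below the complex of the two partners; C9-C4 is 1.66 Å long (bond order 0.94), O3-C8 is 1.38 Å long (1.08). At 98% of that stretch the path is not yet at its end: the energy there lies 22.2 kcal/mol above the minimum at the product end of the path. The step has a reaction energy of -64.1 kcal/mol in electronic energy between the minima at the two ends of the path at B3LYP-D3(BJ)/def2-SVP in the gas phase. The def2-SVP basis is too small for the bonds of oxidised sulfur. B3LYP-D3(BJ)/def2-SVP puts this step's reaction energy too low: on the same geometries ωB97M-V/def2-TZVP gives -53.4 kcal/mol.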